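`N#CC[C@@H:8]1[CH2:4][C@H:5]2[CH:6]=[CH:3][C@@H:7]1[CH:1]=[CH:2]2`

Student: If the cyanomethyl group on C8 is swapped for a trifluoromethoxy group, what happens when the bicyclic reactant splits apart?

Tutor: What does that one swap do to the barrier, and to the two bonds that have to break? Let us start from the drawing. The cyanomethyl member is `N#CC[C@@H:8]1[CH2:4][C@H:5]2[CH:6]=[CH:3][C@@H:7]1[CH:1]=[CH:2]2>>N#CC[CH:8]=[CH2:4].[cH:5]1[cH:6][cH:3][cH:7][cH:1][cH:2]1`. Two bridgehead carbons, C5 and C7, are joined by three bridges: C8-C4, C6-C3 and C1-C2. C5-C4 and C7-C8 break, and C8-C4 rises to a double bond. The bridge leaves as `C=CCC#N`, and the rest of the skeleton becomes `c1ccccc1`.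

The trifluoromethoxy member starts from `FC(F)(F)O[C@H:8]1[CH2:4][C@H:5]2[CH:6]=[CH:3][C@@H:7]1[CH:1]=[CH:2]2` and gives `[CH2:4]=[CH:8]OC(F)(F)F` beside the same ring. The varied group sits directly on C8, an atom whose bond to C7 breaks. C5-C4 lies next door, through C4, which is bonded to C8. That leaves three open questions. How high is each barrier? How does the bond at the group compare with its partner at the transition state? And where does each step end?

Take the energies now: here the level is ωB97M-V/def2-TZVP//B3LYP-D3(BJ)/def2-SVP in the gas phase, energies are told in electronic energy and a barrier is measured from the reactant at its lowest located minimum, save where something else is named. Going from the cyanomethyl member to the trifluoromethoxy member raises the barrier in electronic energy above the reactant at its lowest located minimum at ωB97M-V/def2-TZVP//B3LYP-D3(BJ)/def2-SVP in the gas phase by 4.3 kcal/mol, from 35.6 kcal/mol to 39.9 kcal/mol.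

Now look at each transition state, beginning with the bond at the group, C7-C8, and setting C5-C4 beside it. In the optimised structures, C7-C8 at the transition state of the cyanomethyl member, 2.14 Å, is longer than C5-C4, 2.06 Å, and C5-C4 at the transition state of the trifluoromethoxy member, 2.05 Å, is shorter than C7-C8, 2.12 Å.

Distances are one measure and progress is another, and progress needs a scale: bond orders are Wiberg bond orders in the IAO basis, at B3LYP-D3(BJ)/def2-SVP. On that scale, C7-C8 and C5-C4 are about equally far along at the transition state of the cyanomethyl member, and C7-C8 and C5-C4 are about equally far along at the transition state of the trifluoromethoxy member. Set the two members side by side and the two members are about the same in the C5-C4 distance, the C7-C8 distance, the share of its change in bond order that C5-C4 has made and the share of its change in bond order that C7-C8 has made, all at the transition state. As for the place of the saddle point on the path, the transition state is central in both members.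

What about the end of the step? Here the reaction energy in electronic energy between the separate, relaxed molecules of the two sides at ωB97M-V/def2-TZVP//B3LYP-D3(BJ)/def2-SVP in the gas phase for the cyanomethyl member, 0.6 kcal/mol, and that for the trifluoromethoxy member, 1.1 kcal/mol, are about the same.

The two members can also be compared with the method behind the geometries: the barrier in electronic energy above the reactant at its lowest located minimum at B3LYP-D3(BJ)/def2-SVP in the gas phase for the cyanomethyl member, 28.6 kcal/mol, is lower than that for the trifluoromethoxy member, 32.8 kcal/mol.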